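On the reacting carbons of this open-chain diene sit a methyl group, two hydroxyl groups and an amino group: `C[C:2](=[CH:7]/O)/[C:3](O)=[CH:8]\N>>C[C:2]12[CH:7](O)[C:3]1(O)[CH:8]2N`. Two carbon-carbon bonds form and two carbon-carbon double bonds become single bonds: this pattern the step shares with the other members of its class, steps that start from one molecule, all from a public data set, all recomputed alike. Membership goes by the changing bonds and by which of them share an atom, not by what else the molecule bears; the largest member has 9 non-hydrogen atoms. The reactant is a chain of four carbons, running C7, C2, C3, C8, with a double bond at each end. C2 is an inner carbon and carries the methyl group. Its double-bond partner C7 is an outer carbon, with one hydrogen and one hydroxyl group. C3, the other inner carbon, carries the second hydroxyl group. Its double-bond partner C8 is the other outer carbon, with one hydrogen and the amino group. The new bonds cross the chain: C3-C7 forms between an inner carbon and the opposite outer carbon, and C2-C8 forms between the other such pair. C2-C7 drops to a single bond, and C3-C8 drops to a single bond. At the saddle point the reacting atoms form a ring of four atoms. The product is bicyclic, with C7 and C8 each bridging C2 and C3, which gives two three-membered carbon rings on a shared edge. C2 now bears the methyl group and three ring carbons, and C3 bears its hydroxyl group and three ring carbons. Gas phase, electronic energies, barriers from the minimum at the reactant end of the path; the geometries come from B3LYP-D3(BJ)/def2-SVP. Between B3LYP-D3(BJ)/def2-SVP and ωB97M-V/def2-TZVP this step's barrier moves by -5.0 kcal/mol: from 72.5 kcal/mol to 67.5 kcal/mol. Of its class 53 steps are computed alike: for them that move has a median of +0.1 kcal/mol, and eight of ten lie between -5.1 kcal/mol and +2.6 kcal/mol: this step lies inside that span. The class's median move is small, +0.1 kcal/mol, so it is the allowance that counts; take the barrier at B3LYP-D3(BJ)/def2-SVP of a next step computed alike and add the median of its class; the barrier at ωB97M-V/def2-TZVP should lie within 5.2 kcal/mol of that: in the class itself that held for eight of ten or more of the steps. With nothing added this step's barriers at B3LYP-D3(BJ)/def2-SVP and at ωB97M-V/def2-TZVP lie 5.0 kcal/mol apart; the class's median added gives a sum of 72.6 kcal/mol, 5.1 kcal/mol away: within the allowance; on this step the median added makes the miss larger, not smaller. This step belongs to the 53 steps counted.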